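Look at what sits around the reacting atoms in this drawing: `COC(=O)C[C:6](=[O:8])[CH2:2][SiH:1](C)C>>COC(=O)C[C:6]([O:8][SiH:1](C)C)=[CH2:2]`. The step drawn here, read from left to right, is a 1,3-shift of a silyl group from carbon to oxygen. What do you see on the left? The molecule `COC(=O)C[C:6](=[O:8])[CH2:2][SiH:1](C)C` is a ketone, with C6 as its carbonyl carbon and O8 as its carbonyl oxygen. On one side C6 carries C2, a methylene carbon; on the other side it carries a second methylene group, and that one leads on to a methyl ester. What is attached to C2? Si1, and this silicon also bears two methyl groups and one hydrogen. Si1, C2, C6 and O8 are linked in a chain, with silicon at one end and oxygen at the other. Now the right side: `[CH2:2]=[C:6](CC(=O)OC)[O:8][SiH:1](C)C` is a silyl enol ether. C2 is now a terminal methylene end, and O8 stands between C6 and Si1. C6 is now an alkene carbon bearing O8, C2 and the methylene group that leads to the ester. Which bonds are new, and which are gone? Si1-O8 forms, joining silicon to the former carbonyl oxygen, and Si1-C2 breaks. C2-C6 rises to a double bond, and C6-O8 drops to a single bond. Electronic energies in the gas phase are used throughout; one set of geometries, optimised at B3LYP-D3(BJ)/def2-SVP, serves both levels; by reaction energy is meant the difference between the reactant and the product, each at its lowest located minimum. For this step the calculation gives a reaction energy of -6.6 kcal/mol at B3LYP-D3(BJ)/def2-SVP and of -9.0 kcal/mol at B3LYP-D3(BJ)/def2-TZVP, a shift of -2.4 kcal/mol. For this class (203 counted steps), shifts run from -3.3 kcal/mol to -1.8 kcal/mol in eight cases of ten, with a median of -2.5 kcal/mol; this step, one of those counted, lies inside that span. As to a further step of the class, the estimate of the reaction energy at B3LYP-D3(BJ)/def2-TZVP is the value at B3LYP-D3(BJ)/def2-SVP less 2.5 kcal/mol, allowing 0.8 kcal/mol (how far the span above reaches from its median); the margin is on the shift between the two levels alone, not on how accurate either level is. Worked on this step, -6.6 kcal/mol less 2.5 kcal/mol makes -9.1 kcal/mol, against -9.0 kcal/mol at B3LYP-D3(BJ)/def2-TZVP; 0.1 kcal/mol apart, inside the margin.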